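`Fc1cccc([C:9]2=[CH:3][C@@H:5]3O[C@H:1]2[CH:8]=[CH:2]3)c1`

A meta-fluorophenyl group stands on the reacting atom C9 in `Fc1cccc([C:9]2=[CH:3][C@@H:5]3O[C@H:1]2[CH:8]=[CH:2]3)c1>>Fc1cccc(-[c:9]2[cH:3][cH:5]o[cH:1]2)c1.[CH:2]#[CH:8]`, and every other reacting carbon carries one hydrogen. The step drawn here, read from left to right, is a retro-Diels-Alder loss of an alkyne from a 7-oxanorbornadiene to a furan. The reactant is bicyclic, with C1 and C5 as its two bridgeheads, and each of these bears the bridging oxygen. Three links span the bridgeheads: the oxygen; the two-carbon unit C9-C3, a double bond with the aryl group at C9; and the two-carbon unit C8-C2, a double bond with one hydrogen on each carbon. C9 is joined to C1, and C3 is joined to C5. The carbons C1, C9, C3, C5, C2 and C8 make up a six-membered ring, and the oxygen bridge divides the bicycle into two five-membered rings that each hold the oxygen. Two bonds break, C5-C2 and C1-C8, and each of them is a single bond from a bridgehead to the unit that carries no aryl group. No bond forms. C8-C2 rises to a triple bond, and this unit departs as acetylene, `C#C`, each carbon keeping its hydrogen. The ring of the oxygen, C1, C9, C3 and C5 remains as the furan `Fc1cccc(-[c:9]2[cH:3][cH:5]o[cH:1]2)c1`. Written with localised bonds, this ring has C9-C1 and C5-C3 risen to double bonds, and C3-C9 drops to a single bond. The aryl group now stands on a furan carbon. Counted from the reactant at its lowest located minimum: electronic energies, gas phase, geometries from B3LYP-D3(BJ)/def2-SVP throughout. The barrier of this step: 37.2 kcal/mol at B3LYP/def2-SVP; 36.9 kcal/mol at B3LYP-D3(BJ)/def2-SVP; the move, -0.3 kcal/mol. That move has a median of -0.1 kcal/mol in its class (153 steps computed alike) and runs from -0.5 kcal/mol to +0.7 kcal/mol in eight of ten: this step lies inside that span. The class's median move, -0.1 kcal/mol, is small: what counts on a next step of this class computed alike is the allowance: the barrier at B3LYP/def2-SVP with the median added came within 0.8 kcal/mol of the barrier at B3LYP-D3(BJ)/def2-SVP in eight of ten or more of these steps. On this step itself 37.2 kcal/mol with the median added gives 37.1 kcal/mol, 0.2 kcal/mol from the 36.9 kcal/mol at B3LYP-D3(BJ)/def2-SVP: within that allowance.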